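The first thought goes to the structures: `c1[n:6]c2c(OC)cccc2cc1-c1n[nH]nn1.[CH2:9](C(NC)=O)[Cl:8]>>c1c(OC)c2[n+:6](cc(cc2cc1)-c1n[nH]nn1)[CH2:9]C(=O)NC.[Cl-:8]`. The forecaster reasoned that a displacement at carbon would turn two neutral molecules into a cation and an anion. It expected the separation of those charges to cost a lot of energy. The forecaster pictured a late transition state with a strongly stretched carbon-chlorine bond and a largely formed new bond. The amide carbonyl next to C9 should make the displacement easier. The amide hydrogen on nitrogen should lean toward the departing chloride and ease its loss. The forecaster thought the tetrazole ring would draw electron density from the fused rings and make N6 a weaker nucleophile. The methoxy group beside N6 should obstruct the approach to C9, and its donation should offer slight compensation. The fused ring should also stand in the way of N6. The forecaster judged that the help from the carbonyl and the amide hydrogen would balance against a weak and obstructed nucleophile.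

The drawing shows a halide displacement at carbon by the ring nitrogen of a pyridine-type heteroarene. Between the two sides N6-C9 forms and C9-Cl8 breaks. In the product N6 carries a formal positive charge and chloride stands as an anion. How high is the climb between these reactants and these products? Counting starts at the complex of both partners, in gas-phase free energy (298 K, 1 atm, low modes treated after Grimme), unless said otherwise. The energies and geometries stem from OrbMol v2 (a neural network potential). For this displacement the calculation returns a barrier that comes to 39.4 kcal/mol. The blind forecast of 29.0 kcal/mol for the barrier ended up 10.4 kcal/mol too low. One initial conformer underlies the barrier.

Now the two bonds that change. GFN2-xTB supplied the Wiberg bond orders and the charges. The reactant side has C9-Cl8 of length 1.79 Å at the reactant end of the path, and the product side has N6-C9 measuring 1.49 Å at the end of the path. The saddle point between them carries an N6-C9 bond order of 0.45 in the transition state and a C9-Cl8 bond order of 0.40. The geometry of that same saddle point shows N6-C9 of length 1.92 Å in the transition structure. The forecast of 1.97 Å for N6-C9 came out 0.05 Å too long. On the side of the departing chloride, the computed structure shows a C9-Cl8 length of 2.41 Å at the transition state. The forecast of 2.32 Å for C9-Cl8 ended up 0.09 Å too short. The potential approximates ωB97M-V/def2-TZVPD.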